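`C1CC1[N+:5](=[CH2:8])[O-:9].N#C[C:3]#[C:7]C#N`

As drawn, the alkyne `N#C[C:3]#[C:7]C#N` carries one cyano group on each of its reacting carbons, C3 and C7. Its partner has a methylene end, C8, and an oxygen end, O9, both bonded to N5. On N5 sits the group that is varied: cyclopropyl in `[CH2:8]=[N+:5]([O-:9])C1CC1`, tert-butyl in `[CH2:8]=[N+:5]([O-:9])C(C)(C)C`. C8-C3 and O9-C7 form, and a five-membered ring closes. The varied group thus stands on an atom that takes no new bond, next to C8 and O9, the two that do.

What would that do to the barrier? The forecaster reasoned that the alkyne would accept electrons from the occupied orbital of the other molecule. It reasoned that tert-butyl should donate somewhat better toward nitrogen than cyclopropyl and should thereby help that flow. The forecaster argued that the three methyl groups of tert-butyl would sit close to the cyano group on C7 as the ring closes. It expected the flatter cyclopropyl ring to turn away from the alkyne and stand less in the way. The forecaster concluded that this relief would outweigh the extra donation and that the cyclopropyl member would have the lower barrier by a definite gap.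

Energies are given in electronic energy at ωB97M-V/def2-TZVP//B3LYP-D3(BJ)/def2-SVP in the gas phase, unless something else is named, and a barrier is counted from the separated molecules. The blind forecast that the cyclopropyl member would have the lower barrier does not hold: the barrier in electronic energy above the separated molecules at ωB97M-V/def2-TZVP//B3LYP-D3(BJ)/def2-SVP in the gas phase for the tert-butyl member, 2.8 kcal/mol, is lower than that for the cyclopropyl member, 4.6 kcal/mol. On the size of the gap, the blind forecast of 1.5 kcal/mol for the gap by which the cyclopropyl member would lie below the other, both barriers taken in electronic energy above the separated molecules at ωB97M-V/def2-TZVP//B3LYP-D3(BJ)/def2-SVP in the gas phase, came out 3.3 kcal/mol too large. Set side by side in the calculation, the barrier in electronic energy above the separated molecules at ωB97M-V/def2-TZVP//B3LYP-D3(BJ)/def2-SVP in the gas phase of the cyclopropyl member lies 1.8 kcal/mol above that of the tert-butyl member.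

What differs at the saddle point? C8-C3 forms at the methylene end, next to N5. In the optimised structures, C8-C3 at the transition state of the cyclopropyl member, 2.16 Å, is shorter than that bond at the transition state of the tert-butyl member, 2.21 Å. O9-C7 forms at the oxygen end, also next to N5. What length does the calculation give for it? O9-C7 at the transition state of the tert-butyl member, 2.02 Å, is shorter than that bond at the transition state of the cyclopropyl member, 2.08 Å.

For the next question, the bond orders are of Wiberg's kind, in the IAO basis, at B3LYP-D3(BJ)/def2-SVP. How far has each forming bond come? The two members are about the same in the share of its change in bond order that C8-C3 has made and the share of its change in bond order that O9-C7 has made, all at the transition state. Within one member the calculation adds that at the transition state of the tert-butyl member, C8-C3 and O9-C7 are about equally far along. And where on the path does the saddle point stand? The transition state is early in both members.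

Where does the step end? The cyclopropyl member comes to a reaction energy of -54.7 kcal/mol in electronic energy between the separate, relaxed molecules of the two sides at ωB97M-V/def2-TZVP//B3LYP-D3(BJ)/def2-SVP in the gas phase for the cyclopropyl member. The tert-butyl member comes to a reaction energy of -53.7 kcal/mol in electronic energy between the separate, relaxed molecules of the two sides at ωB97M-V/def2-TZVP//B3LYP-D3(BJ)/def2-SVP in the gas phase for the tert-butyl member.

What do the barriers look like at the level used for the geometries? The barrier in electronic energy above the separated molecules at B3LYP-D3(BJ)/def2-SVP in the gas phase for the tert-butyl member, 0.1 kcal/mol, is lower than that for the cyclopropyl member, 1.7 kcal/mol.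

Does the barrier go with a bond distance at the transition state in this pair?

In this pair the lower barrier in electronic energy above the separated molecules at ωB97M-V/def2-TZVP//B3LYP-D3(BJ)/def2-SVP in the gas phase goes with the shorter O9-C7 distance at the transition state.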